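`N#CC[C:3]1(CC#N)[N:9]=[N:2][C:8]2(CCCC2)[S:7]1`

Two bonds have to break, C3-N9 and N2-C8, and the reaction as drawn is `N#CC[C:3]1(CC#N)[N:9]=[N:2][C:8]2(CCCC2)[S:7]1>>N#CC[C:3](CC#N)=[S+:7][C-:8]1CCCC1.[N:9]#[N:2]`. As drawn, from left to right, this step is a loss of dinitrogen from a 2,5-dihydro-1,3,4-thiadiazole to a reactive thiocarbonyl ylide, which goes on to a thiirane in the Barton-Kellogg olefination.

What is the molecule on the left? It is a five-membered ring that runs through C3, N9, N2, C8 and S7 and closes back on C3. N9 and N2 are joined by a double bond, and S7, the one sulfur of the ring, bridges C3 and C8.

What sits on the two ring carbons? C3 carries two identical cyanomethyl groups, each a methylene end bearing a cyano group. C8 also belongs to a saturated five-membered carbocycle, and that cyclopentane ring shares this one atom with the ring of the reactant.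

What stands on the right? There are two separate molecules. One is dinitrogen, made of N9 and N2 alone. The other holds C3, S7 and C8 in an open row, with S7 in the middle.

Does a bond appear between atoms that were apart on the left? None does: every pair bonded on the right is already bonded on the left. What the drawing does change is the bond order of two of those pairs. N9-N2 rises to a triple bond, and C3-S7 rises to a double bond.

Where do formal charges appear? The reactant is drawn with none. In the ylide, S7 bears a positive formal charge and C8 a negative one, and the two cancel over the molecule. C3 is drawn with three neighbours, S7 and the two methylene carbons. C8 also has three: S7 and its two partners in the cyclopentane ring.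

The geometries come from B3LYP-D3(BJ)/def2-SVP and stay the same at both levels; the comparison is of electronic energies in the gas phase; a reaction energy is the difference between the separate, relaxed molecules of the two sides. The reaction energy of this step is 9.5 kcal/mol at B3LYP/def2-SVP, 16.5 kcal/mol at B3LYP-D3(BJ)/def2-SVP; the shift is +7.0 kcal/mol. Within the class, over 36 counted steps, the same change of level shifts the reaction energy by +5.2 kcal/mol in the median, by +3.3 kcal/mol to +6.3 kcal/mol in eight of ten; this step, one of those counted, lies over that span. With a further step of this class in hand, add 5.2 kcal/mol to its reaction energy at B3LYP/def2-SVP to estimate the one at B3LYP-D3(BJ)/def2-SVP, give or take 1.9 kcal/mol, as far as that span reaches from the median; that margin is on the change of level alone. Worked on this step, 9.5 kcal/mol plus 5.2 kcal/mol makes 14.7 kcal/mol, against 16.5 kcal/mol at B3LYP-D3(BJ)/def2-SVP; the difference, 1.8 kcal/mol, is inside the margin; the rule aside, 7.0 kcal/mol separates the value at B3LYP/def2-SVP from the value at B3LYP-D3(BJ)/def2-SVP; a step beyond the span's end nearer the median can still lie inside the margin, which is the span's longer side. This step's reaction energy is better taken from ωB97M-V/def2-TZVP, which on the same geometries gives +12.3 kcal/mol.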